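Notes to self, reading the drawing group by group. Left side, `CC(C)c1ccc[c:3]([N+:1]#[C-:8])c1`: a benzene ring with an isopropyl group and, meta to it, an isocyanide group bound through its nitrogen N1 to ring carbon C3. Right side, `CC(C)c1ccc[c:3]([C:8]#[N:1])c1`: a benzene ring with an isopropyl group and, meta to it, a cyano group bound through its carbon C8 to C3. As drawn, from left to right, this step is a rearrangement of an isocyanide to a nitrile.

In the reactant, N1 has a bond to C3 and a triple bond to C8, and it carries the formal positive charge. C8 is the terminal atom there, bonded to N1 alone, and it carries the formal negative charge. In the nitrile, C8 has a bond to C3 and a triple bond to N1, N1 is the terminal atom, and neither atom carries a formal charge. C3-C8 is the new bond. C3-N1 is lost. C3 is a ring carbon with no hydrogen on either side of the step, and each of its two ring neighbours bears a hydrogen.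

The energies are electronic, in the gas phase; both levels are run on one set of geometries, from B3LYP-D3(BJ)/def2-SVP; a reaction energy is the difference between the reactant and the product, each at its lowest located minimum. This step's reaction energy reads -19.2 kcal/mol at B3LYP-D3(BJ)/def2-SVP and -19.8 kcal/mol at ωB97M-V/def2-TZVP; the shift is -0.6 kcal/mol. In this class, with 192 steps counted, the same change of level shifts the reaction energy by -0.5 kcal/mol in the median, by -0.6 kcal/mol to -0.3 kcal/mol in eight of ten; this step, one of those counted, lies at the lower end of that span. On a further step of the class, take 0.5 kcal/mol off its reaction energy at B3LYP-D3(BJ)/def2-SVP to estimate the one at ωB97M-V/def2-TZVP, with a margin of 0.2 kcal/mol, as far as that span reaches from the median; what the margin covers is the shift's spread among the counted steps, not the error of either level. For this step the rule yields -19.2 kcal/mol less 0.5 kcal/mol, that is -19.7 kcal/mol; the calculation at ωB97M-V/def2-TZVP has -19.8 kcal/mol, a gap of 0.1 kcal/mol, inside the margin.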